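Which bonds change in the step `COC(=O)c1ccc(-[n:8]2[n:9][c:2](C)[o:1][c:5]2=O)cc1>>COC(=O)c1ccc([N-:8][N+:9]#[C:2]C)cc1.O=[C:5]=[O:1]`, and how high is its barrier?

N8 carries the phenyl ring, and the para position of that ring holds the methyl ester group. C2 carries a methyl group, and C5 carries the carbonyl oxygen. The ring of `COC(=O)c1ccc(-[n:8]2[n:9][c:2](C)[o:1][c:5]2=O)cc1` is five-membered and runs N8, N9, C2, O1, C5. As drawn, N9 and C2 share a double bond, C5 and O1 share a single bond, and the ring bears no formal charge.

On the product side, C5 stands between O1 and the former carbonyl oxygen, as carbon dioxide, `O=[C:5]=[O:1]`. The remaining atoms stay on the phenyl ring as the open chain `C[C:2]#[N+:9][N-:8]c1ccc(C(=O)OC)cc1`, in which N8, N9, C2 and the methyl group are joined in that sequence. Two ring bonds must therefore break, C2-O1 on one side of the ring and N8-C5 on the other. With both of them gone, C5 holds only O1 and its carbonyl oxygen, and C5-O1 rises to a double bond in the same step. C2 keeps N9 and its methyl group, and C2-N9 rises to a triple bond. N8 and N9 stay joined. N8 keeps the phenyl ring and is drawn with a formal negative charge, while N9 is drawn with a formal positive charge. The two charges cancel, so the chain is neutral overall, as is carbon dioxide. Nothing forms between atoms that were apart: each bond that gains order already joins the same pair in the ring. The phenyl ring and the ester group are untouched, and the ester stays in the para position in the chain. That settles the bonds; the height of the barrier has to come from the calculation.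

Each number in a solvent rests on single points at the gas-phase geometries, in electronic energy at B3LYP-D3(BJ)/def2-SVP, and is set against the gas phase; the barrier is counted from the minimum at the reactant end of the path; up to 0.5 kcal/mol counts as about the same. The calculation finds for this cleavage of the ring a barrier of 53.5 kcal/mol in the gas phase. In the conductor-like model acetonitrile lowers the barrier by 4.2 kcal/mol and toluene lowers it by 2.2 kcal/mol. In SMD acetonitrile lowers the barrier by 4.1 kcal/mol and toluene lowers it by 2.0 kcal/mol. Which of the two continuum models is used, the conductor-like one or SMD, moves the barrier by no more than 0.5 kcal/mol for either solvent. Charges are IAO charges. The labelled atoms are N8 and N9, the two ring nitrogens, C2, the ring carbon with the methyl group, C5, the carbonyl carbon, and O1, the ring oxygen between those two carbons; at these atoms C2-O1 and N8-C5 break, C5-O1 rises to a double bond and C2-N9 rises to a triple bond. Signs aside, the labelled atoms bear about as much charge at the transition state as at the reactant end of the path. Take 100 steps computed alike whose labelled atoms bear about as much charge, signs aside, at the transition state: acetonitrile in the conductor-like model lowers the barrier in 46 of them, leaves it about the same in 36 and raises it in 18; this step is among the 46 with the lower barrier; in SMD acetonitrile lowers this step's barrier.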